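`CCOc1ccc[n:9]c1.C1CC1[CH2:3][Cl:5]`

The bond to be made is N9-C3 and the bond to be broken is C3-Cl5, so C3 is the atom common to both changes. The reaction as drawn is `CCOc1ccc[n:9]c1.C1CC1[CH2:3][Cl:5]>>CCOc1ccc[n+:9]([CH2:3]C2CC2)c1.[Cl-:5]`. As drawn, from left to right, this step is a Menshutkin-type alkylation of an azine at nitrogen by an alkyl halide.

One partner, `CCOc1ccc[n:9]c1`, carries an ethoxy group on a six-membered ring that holds a single nitrogen. The other partner, `[Cl:5][CH2:3]C1CC1`, carries a chlorine on a methylene group, and that methylene group hangs on a three-membered carbon ring. In the labels, the ring nitrogen is N9, the methylene carbon is C3 and the chlorine is Cl5. Both partners are drawn neutral. On the right of the arrow stand two ions: `CCOc1ccc[n+:9]([CH2:3]C2CC2)c1`, in which N9 bears a formal positive charge and has C3 as a new substituent, and the chloride ion `[Cl-:5]`, which is Cl5 with a formal negative charge. The ethoxy group is drawn unchanged on both sides, and C3 keeps its bond to the carbon ring. No other bond is drawn as changing.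

The drawing says nothing about the energy between the two sides, about where the transition state lies, or about how the distances at C3 run along the path. Those answers come from a calculation whose conventions need stating. Unless something else is named, an energy here is an electronic energy at B3LYP-D3(BJ)/ma-def2-SVP (with p functions on hydrogen) in a conductor-like polarizable continuum model of acetonitrile, and a barrier is counted from the complex of the two partners; the geometries were optimised in that medium too. Bond orders are Wiberg bond orders in the IAO basis. The path has a single stage.

The atoms to look at are N9 and C3, and C3 and Cl5. At 1% of the stretch of the path in which the bonds change the electronic energy at B3LYP-D3(BJ)/ma-def2-SVP (with p functions on hydrogen) in a conductor-like polarizable continuum model of acetonitrile is 6.1 kcal/mol above the complex of the two partners, with N9-C3 at 2.72 Å (bond order 0.03), C3-Cl5 at 1.95 Å (0.84).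

Where does the transition state for the exchange at C3 lie? The transition state comes at 38% of the stretch of the path in which the bonds change. How far have the bond changes around C3 come there? Judged by how far the bond changes have come at the transition state, 39% on average (under 40% early, over 60% late), the transition state is early; the per cent of the stretch says where it lies on the way, which is another measure. How high does the energy stand at this transition state of the exchange at C3? The climb to it comes out as a 13.2 kcal/mol barrier in electronic energy above the complex of the two partners at B3LYP-D3(BJ)/ma-def2-SVP (with p functions on hydrogen) in a conductor-like polarizable continuum model of acetonitrile. For the same transition state at C3, the calculation places beside it a 20.6 kcal/mol barrier in electronic energy above the complex of the two partners at ωB97M-V/def2-TZVP//B3LYP-D3(BJ)/ma-def2-SVP (with p functions on hydrogen) in a conductor-like polarizable continuum model of acetonitrile.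

Now look again at C3, with its contacts to N9 and to Cl5. At 96% of the stretch of the path in which the bonds change the electronic energy at B3LYP-D3(BJ)/ma-def2-SVP (with p functions on hydrogen) in a conductor-like polarizable continuum model of acetonitrile is 8.8 kcal/mol below the complex of the two partners, with N9-C3 at 1.66 Å (bond order 0.82), C3-Cl5 at 3.06 Å (0.03).

The point at 96% of that stretch is not the path's end: its energy stands 14.4 kcal/mol above the minimum at the product end of the path. The calculation assigns the step a -23.2 kcal/mol reaction energy in electronic energy between the minima at the two ends of the path at B3LYP-D3(BJ)/ma-def2-SVP (with p functions on hydrogen) in a conductor-like polarizable continuum model of acetonitrile. On the same geometries the more reliable ωB97M-V/def2-TZVP gives this step a reaction energy of -15.6 kcal/mol.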